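Where between reactant and product does the transition state of this step lie: `C[C:5]([CH3:10])=[C:1](C)[CH-:6][N+:8]#[C:7]C1CCC1>>C[C:5](=[CH2:10])/[C:1](C)=[CH:6]\[N:8]=[CH:7]\C1CCC1`? The step drawn here, read from left to right, is a [1,6] shift of hydrogen from a methyl group, cis to the dipole on the far carbon of the vinyl group, to the nitrile carbon of a C-vinyl nitrile ylide, giving a 2-azatriene. In `C[C:5]([CH3:10])=[C:1](C)[CH-:6][N+:8]#[C:7]C1CCC1` the formal negative charge stands on C6 and the formal positive charge on N8, and N8 carries a triple bond to C7, which bears the cyclobutyl group. From C6 the chain runs on to C1, which holds a methyl group, and across a double bond to C5, which holds two methyl groups, one of them C10. One hydrogen of that methyl group, H10, has to move: H10-C7 forms and H10-C10 breaks. Along the chain between them, C10-C5 rises to a double bond, C5-C1 drops to a single bond, C1-C6 rises to a double bond and N8-C7 drops to a double bond.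

How long are H10-C7 and H10-C10 at the top of the path? The optimised structure has H10-C7 at 1.45 Å and H10-C10 at 1.29 Å at the transition state. The two ends of the path have H10-C10 at 1.11 Å at the reactant end of the path and H10-C7 at 1.11 Å at the product end of the path. By bond order is meant the Wiberg bond order in the IAO basis, by charge the IAO charge, at B3LYP-D3(BJ)/def2-SVP. Which of the two bonds has come further by that measure? H10-C7 stands at 40% of its change in bond order at the transition state, and H10-C10 stands at 42% of its change in bond order. H10-C10 and H10-C7 are about equally far along at the transition state. What of the carbon chain between C10 and C6? The computed structure carries a C10-C5 bond order of 1.24 at the transition state, a C5-C1 bond order of 1.48 and a C1-C6 bond order of 1.29. This is a central transition state, and along the path the bonds change in one stage. Does H10 carry a different charge in transit? The calculation assigns a charge of 0.12 e on H10 at the reactant end of the path and a charge of 0.12 e on H10 at the transition state.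

How high is the climb to this point? Unless the sentence names something else, read every energy as electronic energy at PBE0-D3(BJ)/def2-TZVP on geometries from B3LYP-D3(BJ)/def2-SVP in the gas phase and every barrier as measured from the reactant at its lowest located minimum. In the calculation, level after level on the same structures (the saddle point and the minima on both sides, from B3LYP-D3(BJ)/def2-SVP), the barrier in electronic energy above the reactant at its lowest located minimum in the gas phase reads 12.7 kcal/mol at B3LYP-D3(BJ)/def2-SVP, 12.9 kcal/mol at B3LYP-D3(BJ)/6-31G(d), 16.4 kcal/mol at M06-2X/def2-TZVP, 13.8 kcal/mol at ωB97X-D/6-311+G(d,p) and 12.3 kcal/mol at PBE0-D3(BJ)/def2-TZVP. Where does the step end? The calculation closes it with a -23.1 kcal/mol reaction energy at PBE0-D3(BJ)/def2-TZVP//B3LYP-D3(BJ)/def2-SVP in the gas phase, in electronic energy, between the reactant and the product, each at its lowest located minimum.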